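Study notes, one step to keep on file: `O=[N+]([O-])c1cccc([C@H:7]2[CH:8]=[CH:3][CH2:9][N:1]=[N:2]2)c1>>O=[N+]([O-])c1cccc(/[CH:7]=[CH:8]/[CH:3]=[CH2:9])c1.[N:1]#[N:2]`.

The forecaster thought that a ring holding a nitrogen-nitrogen double bond should readily give up dinitrogen, an exceptionally stable fragment. It reasoned that the driving force would be very large. It argued that the conjugated diene left behind would add to that driving force.

As drawn, from left to right, this step is a retro-Diels-Alder loss of dinitrogen from a 3,6-dihydropyridazine to a diene.

Now a slow reading of the drawing. The reactant has one six-membered ring made of four carbons and two nitrogens. A phenyl ring hangs off it, and that phenyl ring carries a nitro group meta to the link between the two rings. Going round the six-membered ring: C7 carries the nitrophenyl group and one hydrogen, and it is bonded to C8 and to N2. C8 and C3 share the ring's carbon-carbon double bond. C3 is bonded to C9, a plain methylene, and C9 is bonded to N1. N1 and N2 share the nitrogen-nitrogen double bond.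

Two bonds break: C7-N2 and C9-N1. C7-C8 rises to a double bond, C3-C9 rises to a double bond, and C8-C3 drops to a single bond. N1 and N2 leave as dinitrogen, with a triple bond between them. The four carbons C7, C8, C3 and C9 stay linked in that sequence and become the diene. The nitrophenyl group keeps all its bonds as drawn. The product side therefore holds two molecules, the diene and dinitrogen.

Back to the forecaster and the two breaking bonds. The forecaster pictured them breaking unequally. It reasoned that the nitrophenyl group would spread out the partial radical or cationic character developing at C7. It mistakenly thought that the nitro group should help spread that density further, though a meta nitro group is not conjugated with C7 and would destabilise a positive charge there. C9 would have no such support, being a plain methylene. The forecaster expected C7-N2 to be clearly longer at the transition state, with C9-N1 only moderately stretched. It thought that this help at C7 would bring the barrier down. The forecaster concluded with a specific value for the barrier and a specific distance for each of the two bonds. It judged that the transition state would be central in geometry, large driving force or not.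

Now the calculation. The path runs in one stage.

For the energies, one convention serves them all: unless something else is named, an energy here is a free energy (low modes after Grimme, 1 M) at ωB97M-V/def2-TZVP on geometries from B3LYP-D3(BJ)/def2-SVP in the gas phase, and a barrier is counted from the minimum at the reactant end of the path. The overall step comes with a -45.3 kcal/mol reaction energy in free energy (low modes after Grimme, 1 M) between the minima at the two ends of the path at ωB97M-V/def2-TZVP//B3LYP-D3(BJ)/def2-SVP in the gas phase. The calculation then has a barrier in free energy (low modes after Grimme, 1 M) above the minimum at the reactant end of the path at ωB97M-V/def2-TZVP//B3LYP-D3(BJ)/def2-SVP in the gas phase that comes to 8.7 kcal/mol. The blind forecast of 29.0 kcal/mol for the barrier in free energy (low modes after Grimme, 1 M) above the minimum at the reactant end of the path at ωB97M-V/def2-TZVP//B3LYP-D3(BJ)/def2-SVP in the gas phase came out 20.3 kcal/mol too high.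

On to the geometry, beginning at the nitrophenyl end of the ring. The optimised structures have C7-N2 at 1.52 Å at the reactant end of the path and C7-N2 at 1.92 Å at the transition state. The forecast of 2.25 Å for C7-N2 came out 0.33 Å too long.

The methylene end is next. Here the computed structures have C9-N1 at 1.51 Å at the reactant end of the path and C9-N1 at 1.67 Å at the transition state. The forecast of 1.95 Å for C9-N1 came out 0.28 Å too long.

How far have the bonds come at the saddle point? For the numbers on that, charges are IAO charges and bond orders are Wiberg bond orders in the IAO basis, at B3LYP-D3(BJ)/def2-SVP. The two breaking bonds show a bond order of 0.54 for C7-N2 at the transition state and a bond order of 0.72 for C9-N1. Along the carbon chain, the same structure carries a bond order of 1.24 for C7-C8, a bond order of 1.19 for C3-C9 and a bond order of 1.64 for C8-C3. Between the nitrogens stands a bond order of 2.31 for N1-N2. C7-N2 has made 42% of its change in bond order, and C9-N1 has made 24% of its change in bond order. On average the two breaking bonds stand at 33% of their change in bond order. The blind forecast that the transition state would be central does not hold: the saddle point is early.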